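Which bonds change in this step? Read them off the drawing: `CC(C)C1=CC[C@H](CO)[C@]12CC[C:3](=[O:2])[C@H]1O[C@H]12.[RuH:6]<-1<-2<-3<-4<-56(<-[NH2:5]CC[N]6S(=O)(=O)c6ccc(cc6)C)<-[cH]6[cH]5[cH]1[cH]2[cH]3[cH]46>>CC(C)C1=CC[C@H](CO)[C@]12CC[C@@H:3]([OH:2])[C@H]1O[C@H]12.[Ru:6]<-1<-2<-3<-4<-56([N](CC[NH:5]6)S(=O)(c6ccc(C)cc6)=O)<-[cH]6[cH]1[cH]5[cH]2[cH]3[cH]46`. As drawn, C3-H6 and O2-H5 form, and Ru6-H6 and N5-H5 break. The step is the reduction of a carbonyl group by a ruthenium hydride and the amine bound beside it. Trace the ring that carries the change: Ru6, H6, C3, O2, H5 and N5 make a six-membered ring. What sits on the metal? At the start Ru6 holds benzene and a tosylated ethylenediamine, with H6 on Ru6 itself and H5 on N5, the amine end of the diamine. The other nitrogen holds the sulfonyl group. What does the partner look like? Its ketone carbon C3 lies in a six-membered ring, bonded to an epoxide carbon, and a spiro carbon joins that ring to a cyclopentene bearing an isopropyl group and a hydroxymethyl group. Behind structures and energies stands the neural network potential OrbMol v2. The two drawn molecules form a single complex at the start and at the end.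

The forecaster had the structures, the type of step, the method and a remark on the start, and no number. The forecaster pictured H6 passing from Ru6 to C3 while H5 went from N5 to O2 through the six-membered ring, and it judged that the hydride would lead, with the proton still largely on N5 at the saddle. It reasoned that the benzene ring left a compact, moderately electron-rich metal, and that the sulfonyl group made the hydride a little less forceful while helping the developing amido form. It judged that the epoxide oxygen made C3 more electrophilic, and that the spiro framework cost only a little. It expected a hydrogen bond from N5-H5 to O2 to lower the starting minimum, and from this it reasoned that the barrier was modest. It judged the end slightly uphill, with the lost metal-hydride bond offset by the new alcohol and by relief in the strained ketone. For the saddle point it expected Ru6-H6 to be stretched only modestly and C3-H6 to be still long.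

What did the calculation find? The hydride still bridges metal and carbon at the transition state, nearer to carbon, while the proton is on the move. Begin with the hydride. C3-H6 is 1.24 Å at the transition state, and the guess for C3-H6 at the saddle point, 1.52 Å, was 0.28 Å too long. Ru6-H6 is 1.87 Å at the transition state, and the forecast of 1.73 Å for Ru6-H6 at the saddle point ended up 0.14 Å too short. Now turn to the proton. N5-H5 stands at 1.18 Å in the transition state, and O2-H5 is 1.32 Å at the saddle point. Then check the rest of the ring. O2-C3 measures 1.32 Å at the saddle point, and at the transition state Ru6-N5 stands at 2.08 Å. At the saddle point the angle Ru6-H6-C3 comes to 150°, and the angle N5-H5-O2 measures 166° in the transition state. Bond lengths at the start and the end are left out, as too few were checked.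

How tall is the climb? OrbMol v2 approximates ωB97M-V/def2-TZVPD; a small network taught at that level on like steps corrected the electronic energies. Keep your eye on the first minimum as you read the next values. Gas-phase electronic energy is meant, counted from the starting minimum. The step has to cross a 15.9 kcal/mol barrier. Only one starting conformer and arrangement of the partners was followed. The forecast of 9.0 kcal/mol for the barrier proved 6.9 kcal/mol too low. And where does the step end? Counted from the start, the final form is 5.2 kcal/mol higher, which leaves a barrier that comes to 10.7 kcal/mol for the way back. On the end minus the start the forecaster offered 3.0 kcal/mol, which is 2.2 kcal/mol too low. Two cautions remain for you to carry away. Zero-point energy is not part of the electronic energies, and a hydrogen moves in this step. A stop on the way, at an ion pair in which only the hydride has moved, is not ruled out by this method, and it would mean a second saddle point.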